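Let us put the step on the board: `C[Si](C)(C)[N:7]=[N+:6]=[N-:8].COC(=O)O[CH:9]=[CH2:3]>>COC(=O)O[C@H:9]1[N:7]([Si](C)(C)C)[N:6]=[N:8][CH2:3]1`. On the left, the azide nitrogen N7 carries a trimethylsilyl group, N8 at the other end of the azide has no substituent, and N6 is the atom between them. On the alkene, C9 bears the oxygen of the methyl carbonate group and one hydrogen, and C3 is a bare methylene end. The drawing pairs the silyl-bearing N7 with the oxygen-bearing C9, and N8 with C3. The step drawn here, read from left to right, is a 1,3-dipolar cycloaddition of an azide to an alkene. The new bonds N7-C9 and N8-C3 form, C9-C3 drops to a single bond, N7-N6 drops to a single bond, and the product has a ring of five atoms.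

What could anyone say from these drawings alone? The forecaster reasoned that the azide would have to bend and both fragments would have to distort before bonding paid off. That cost was expected to set the height of the barrier. The forecaster argued that two carbon-nitrogen sigma bonds would replace one pi bond of the alkene and one of the azide. It concluded that the step should release energy, tempered by what the azide would give up and by the new ring.

How high is the climb? We fix our convention here: unless something else is named, barriers are counted from the separated molecules and given in electronic energy, in the gas phase, at ωB97M-V/def2-TZVP//B3LYP-D3(BJ)/def2-SVP. The calculation finds a barrier of 20.6 kcal/mol in electronic energy above the separated molecules at ωB97M-V/def2-TZVP//B3LYP-D3(BJ)/def2-SVP in the gas phase. The blind forecast of 19.0 kcal/mol for the barrier in electronic energy above the separated molecules at ωB97M-V/def2-TZVP//B3LYP-D3(BJ)/def2-SVP in the gas phase came out 1.6 kcal/mol too low, which counts as a hit.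

Now we walk through the kinds of energy for this same saddle point. Zero-point energy comes in next, and we write a barrier of 21.8 kcal/mol in electronic energy with zero-point energy above the separated molecules at ωB97M-V/def2-TZVP//B3LYP-D3(BJ)/def2-SVP in the gas phase. The enthalpy of activation is the enthalpy of the saddle point, vibrational and thermal terms included, minus the enthalpy of the starting molecules. For our step we have a barrier of 21.1 kcal/mol in enthalpy above the separated molecules at ωB97M-V/def2-TZVP//B3LYP-D3(BJ)/def2-SVP in the gas phase. Free energy is the next line on the board, with a barrier of 35.9 kcal/mol in free energy (harmonic, 1 atm) above the separated molecules at ωB97M-V/def2-TZVP//B3LYP-D3(BJ)/def2-SVP in the gas phase. Treating the low modes after Grimme, we get a barrier of 36.4 kcal/mol in free energy (low modes after Grimme, 1 atm) above the separated molecules at ωB97M-V/def2-TZVP//B3LYP-D3(BJ)/def2-SVP in the gas phase. Changing the standard state, the harmonic treatment gives a barrier of 34.0 kcal/mol in free energy (harmonic, 1 M) above the separated molecules at ωB97M-V/def2-TZVP//B3LYP-D3(BJ)/def2-SVP in the gas phase. The Grimme treatment at that standard state gives a barrier of 34.5 kcal/mol in free energy (low modes after Grimme, 1 M) above the separated molecules at ωB97M-V/def2-TZVP//B3LYP-D3(BJ)/def2-SVP in the gas phase.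

Now we move our zero to the complex of the two partners, the minimum at the reactant end of the path. Counted from there, we write a barrier of 27.7 kcal/mol in electronic energy above the complex of the two partners at ωB97M-V/def2-TZVP//B3LYP-D3(BJ)/def2-SVP in the gas phase. The free-energy entry from that same zero is a barrier of 30.0 kcal/mol in free energy (harmonic, 1 atm) above the complex of the two partners at ωB97M-V/def2-TZVP//B3LYP-D3(BJ)/def2-SVP in the gas phase.

Where does the step lead? We find a reaction energy that comes to -23.1 kcal/mol in electronic energy between the minima at the two ends of the path at ωB97M-V/def2-TZVP//B3LYP-D3(BJ)/def2-SVP in the gas phase. We also have a reaction energy that comes to -17.3 kcal/mol in electronic energy between the minima at the two ends of the path at B3LYP-D3(BJ)/def2-SVP in the gas phase. The two sides show a reaction energy that comes to -30.2 kcal/mol in electronic energy between the separate, relaxed molecules of the two sides at ωB97M-V/def2-TZVP//B3LYP-D3(BJ)/def2-SVP in the gas phase. The blind forecast of -32.0 kcal/mol for the reaction energy in electronic energy between the separate, relaxed molecules of the two sides at ωB97M-V/def2-TZVP//B3LYP-D3(BJ)/def2-SVP in the gas phase came out 1.8 kcal/mol too low, which counts as a hit.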